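Notes for later, one step: `C/[N+:7]([CH2-:1])=[CH:2]\c1ccc([N+](=O)[O-])cc1.Cl[C:4]#[CH:3]>>C[N:7]1[CH2:1][C:4](Cl)=[CH:3][C@H:2]1c1ccc([N+](=O)[O-])cc1`. The forecaster thought that the molecule carrying N7 would be a strong nucleophile with a high-lying orbital, and that the barrier should be low. The step drawn here, read from left to right, is a 1,3-dipolar cycloaddition of an azomethine ylide to an alkyne. Partner A is `[CH2-:1]/[N+:7](C)=[CH:2]/c1ccc([N+](=O)[O-])cc1`, which bears C1, C2 and N7, and partner B is `[CH:3]#[C:4]Cl`, which bears C3 and C4.

Reading the drawing: C1 is a methylene end, C2 carries the para-nitrophenyl group, and N7 carries the methyl group and the formal positive charge. C3 is the terminal alkyne carbon and C4 carries the chlorine. C1-C4 and C2-C3 are the two new bonds, C2-N7 drops to a single bond, and C3-C4 drops to a double bond. The product is a five-membered ring holding one nitrogen, with the chlorine on its double bond.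

Back to the forecaster's reasoning on the height. The forecaster reasoned that the para-nitrophenyl group would pull charge out of C2 and blunt partner A a little. It thought that the chlorine would lower the acceptor orbital of partner B and pull the other way. The forecaster concluded that the barrier above the separated molecules should come from weighing these two effects against each other.

Then the two ends. The forecaster reasoned that C1 would be the more nucleophilic terminus of partner A. C4 should be the carbon a nucleophile would prefer to attack, and C3 should be the less electrophilic one. C2 would carry a delocalized share of the charge next to its aryl group. The forecaster concluded that C1-C4 should be the shorter forming bond at the transition state, and that C2-C3 should be the longer one. A strongly exothermic step with a low barrier should also have an early transition state, with both forming bonds still long.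

Now the calculation. Unless the sentence names something else, read every energy as electronic energy at ωB97M-V/def2-TZVP on geometries from B3LYP-D3(BJ)/def2-SVP in the gas phase and every barrier as measured from the separated molecules. The saddle point is a true one, with a single imaginary frequency of 327i cm-1. The partners meet in a complex before it, and the climb from there comes to a barrier of 5.4 kcal/mol above the complex of the two partners, in electronic energy at ωB97M-V/def2-TZVP//B3LYP-D3(BJ)/def2-SVP in the gas phase. Next comes the figure with the other reference point, a barrier of 0.5 kcal/mol above the separated molecules, in electronic energy at ωB97M-V/def2-TZVP//B3LYP-D3(BJ)/def2-SVP in the gas phase. The blind forecast of 11.0 kcal/mol for the barrier in electronic energy above the separated molecules at ωB97M-V/def2-TZVP//B3LYP-D3(BJ)/def2-SVP in the gas phase came out 10.5 kcal/mol too high.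

For the whole step, the calculation has a reaction energy that comes to -94.1 kcal/mol between the separate, relaxed molecules of the two sides, in electronic energy at ωB97M-V/def2-TZVP//B3LYP-D3(BJ)/def2-SVP in the gas phase.

What does the saddle point spend on deforming the partners? The electronic distortion energy of partner B at B3LYP-D3(BJ)/def2-SVP in the gas phase, 7.5 kcal/mol, is larger than that of partner A, 4.1 kcal/mol. Opposite that stands an electronic interaction energy of -12.6 kcal/mol between the two distorted partners at the transition state at B3LYP-D3(BJ)/def2-SVP in the gas phase. On the frontier orbitals, the gap from the HOMO of partner B to the LUMO of partner A at B3LYP-D3(BJ)/def2-SVP, 5.2 eV, is smaller than the gap from the HOMO of partner A to the LUMO of partner B at B3LYP-D3(BJ)/def2-SVP, 6.0 eV.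

Now the geometry of the two forming bonds, starting from the finished ring, with C2-C3 measuring 1.51 Å at the product end of the path and C1-C4 measuring 1.50 Å. The optimised saddle point has C2-C3 measuring 2.58 Å at the transition state. The forecast of 2.45 Å for C2-C3 came out 0.13 Å too short, which counts as a hit. The partner bond in the same structure shows C1-C4 measuring 2.41 Å. The forecast of 2.15 Å for C1-C4 came out 0.26 Å too short.

Last question: how far has the reaction come at the saddle point? By bond order is meant the Wiberg bond order in the IAO basis, by charge the IAO charge, at B3LYP-D3(BJ)/def2-SVP. Along the path the bonds change in one stage. The structure carries a C2-C3 bond order of 0.16 at the transition state and a C1-C4 bond order of 0.21, while the alkyne bond stands at a C3-C4 bond order of 2.61. Partner B has taken up 0.13 e of charge at the transition state. The two forming bonds have made 18% of their change in bond order on average at the transition state. The blind forecast that the transition state would be early holds: the transition state is early.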